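`CC[N:4]=[N+:6]=[N-:2].Clc1cccc([C:5]#[CH:9])c1`

One position changes in this series, the group on N4, and I try four groups there: ethyl, allyl, methoxymethyl and methyl. I write the ethyl member out whole: `CC[N:4]=[N+:6]=[N-:2].Clc1cccc([C:5]#[CH:9])c1>>CC[n:4]1[n:6][n:2][c:5](-c2cccc(Cl)c2)[cH:9]1`. Now I read it. N4 is the nitrogen that carries the group. N2 is the nitrogen at the other end of the chain, and N6 stands between them. The other reactant, `[CH:9]#[C:5]c1cccc(Cl)c1`, is shared by all four members. Its C5 carries the chlorophenyl ring and its C9 carries a hydrogen. Two bonds form: N4-C9 and N2-C5. At the transition state the reacting atoms N4, N6, N2, C5 and C9 form a ring of five atoms, in every member.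

What differs? The group alone. It hangs directly on N4, an atom that takes a new bond. In all four members the atom bound to N4 is a carbon. I sort the members by what that carbon bears. In the methyl member, `CN=[N+]=[N-]`, it bears hydrogens alone. In the ethyl and allyl members it bears a second carbon, and in the allyl member, `C=CCN=[N+]=[N-]`, that second carbon starts a carbon-carbon double bond. In the methoxymethyl member, `COCN=[N+]=[N-]`, it bears an oxygen, and the oxygen bears a methyl group. That gives me three groupings.

The questions are plain. How high is the climb for each member? Does anything else change along with it?

Energies come now. Unless something else is named, an energy here is an electronic energy at ωB97M-V/def2-TZVP on geometries from B3LYP-D3(BJ)/def2-SVP in the gas phase and a barrier is counted from the separated molecules. How high are the four barriers? In the calculation, in rising order of the barrier in electronic energy above the separated molecules at ωB97M-V/def2-TZVP//B3LYP-D3(BJ)/def2-SVP in the gas phase: the ethyl member, 19.7 kcal/mol, and the allyl member, 19.8 kcal/mol, and the methoxymethyl member, 19.8 kcal/mol, and the methyl member, 20.1 kcal/mol, about the same. I pin down the spread: the four span a range of 0.4 kcal/mol between the lowest and the highest value of the barrier in electronic energy above the separated molecules at ωB97M-V/def2-TZVP//B3LYP-D3(BJ)/def2-SVP in the gas phase in the series.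

I take one quantity at a time. Does the reaction energy change from member to member along with the barrier? I begin with the member I drew, and the calculation lands on a reaction energy for the ethyl member of -76.6 kcal/mol in electronic energy between the separate, relaxed molecules of the two sides at ωB97M-V/def2-TZVP//B3LYP-D3(BJ)/def2-SVP in the gas phase. The allyl group brings a reaction energy for the allyl member of -76.3 kcal/mol in electronic energy between the separate, relaxed molecules of the two sides at ωB97M-V/def2-TZVP//B3LYP-D3(BJ)/def2-SVP in the gas phase. With the oxygen in the group I read a reaction energy for the methoxymethyl member of -75.5 kcal/mol in electronic energy between the separate, relaxed molecules of the two sides at ωB97M-V/def2-TZVP//B3LYP-D3(BJ)/def2-SVP in the gas phase. The bare methyl group gives a reaction energy for the methyl member of -76.5 kcal/mol in electronic energy between the separate, relaxed molecules of the two sides at ωB97M-V/def2-TZVP//B3LYP-D3(BJ)/def2-SVP in the gas phase.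

Next I go to the saddle point itself. The bond orders are of Wiberg's kind, in the IAO basis and the charges are IAO charges, at B3LYP-D3(BJ)/def2-SVP. Where on the path does it stand? The transition state is early in all four members. How far has each new bond come? N4-C9 stands at 23% of its change in bond order at the transition state of the ethyl member, and N2-C5 stands at 20% of its change in bond order. Does one of the two run ahead there? At the transition state of the ethyl member, N4-C9 and N2-C5 are about equally far along. I check the group with the oxygen too: N4-C9 stands at 24% of its change in bond order at the transition state of the methoxymethyl member, and N2-C5 stands at 20% of its change in bond order. Same question again. At the transition state of the methoxymethyl member, N4-C9 and N2-C5 are about equally far along.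

How long is the forming bond at this point? The optimised structures show N4-C9 measuring 2.13 Å at the transition state of the ethyl member and N4-C9 measuring 2.14 Å at the transition state of the allyl member. Beside them stand N4-C9 measuring 2.14 Å at the transition state of the methoxymethyl member and N4-C9 measuring 2.14 Å at the transition state of the methyl member.

One question remains for the atom that carries the group. What charge does N4 hold at the transition state? In rising order of the charge on N4 at the transition state: the methoxymethyl member, -0.22 e; the allyl member, -0.19 e, and the ethyl member, -0.19 e, and the methyl member, -0.19 e, about the same.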